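Question: for the rearrangement `c1ccc([C@H:3]([CH:2]=[CH2:5])[O:1][C:9]#[N:4])cc1>>c1ccc(/[CH:3]=[CH:2]/[CH2:5][N:4]=[C:9]=[O:1])cc1`, follow the bonds along the computed path and say where the transition state lies, how high it is, and in which order the bonds change.

Start with what the drawn structures show. In the reactant `[CH2:5]=[CH:2][C@H:3]([O:1][C:9]#[N:4])c1ccccc1`, the carbon C3 carries four different things: a phenyl ring, a hydrogen, the vinyl group made of C2 and C5, and the oxygen O1. O1 in turn carries the cyano carbon C9, which is triply bonded to the terminal nitrogen N4. C5 is the unsubstituted methylene end of the vinyl group. In the product `[O:1]=[C:9]=[N:4][CH2:5]/[CH:2]=[CH:3]/c1ccccc1`, that methylene carbon is bonded to N4, the nitrogen is part of an isocyanate group, and the alkene sits next to the phenyl ring.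

Comparing the two drawings gives the list of changes. N4-C5 forms. O1-C3 breaks. C3-C2 rises to a double bond, and C2-C5 drops to a single bond. C9-O1 rises to a double bond, and N4-C9 drops to a double bond. The atoms O1, C3, C2, C5, N4 and C9 are all involved, and at the transition state the reacting atoms form a ring of six atoms.

Three things remain open. Where in the stretch of bond changes does the transition state lie? How high is it? Do the bond that breaks and the bond that forms change at once, or one and then the other?

Two conventions are needed for the answer. On the bonding side, by bond order is meant the Wiberg bond order in the IAO basis, by charge the IAO charge. On the energy side, unless something else is named, an energy here is an electronic energy at B3LYP-D3(BJ)/def2-SVP in the gas phase, and a barrier is counted from the minimum at the reactant end of the path.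

Now the walk from the reactant end. The things to watch are the distance between the nitrogen end of the cyanate and the methylene carbon, and the state of the benzylic carbon-oxygen bond. The calculation finds that at 1% of the stretch of the path in which the bonds change the electronic energy at B3LYP-D3(BJ)/def2-SVP in the gas phase is 4.2 kcal/mol above the minimum at the reactant end of the path, with N4-C5 at 3.01 Å (bond order 0.01), O1-C3 at 1.55 Å (0.75).

Next comes the top of the profile, where the same two contacts are to be read again: at 30% of that stretch the energy is 9.2 kcal/mol, with N4-C5 at 2.68 Å (bond order 0.10), O1-C3 at 2.00 Å (0.36). As to the location of the saddle point, the transition state lies at 30% of the stretch of the path in which the bonds change. Its height is computed as a 9.2 kcal/mol barrier in electronic energy above the minimum at the reactant end of the path at B3LYP-D3(BJ)/def2-SVP in the gas phase. On the same geometries, the second method yields a 14.7 kcal/mol barrier in electronic energy above the minimum at the reactant end of the path at ωB97M-V/def2-TZVP//B3LYP-D3(BJ)/def2-SVP in the gas phase.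

The question of sequence can now be taken up. In the calculation, along the path O1-C3 changes before N4-C5. Each bond has a midpoint of its own, and for the breaking bond O1-C3 reaches half of its change at 25% of the stretch of the path in which the bonds change. For the forming bond, N4-C5 reaches half of its change at 69% of that stretch.

What is left is the product end, where the carbon-nitrogen contact and the separation of O1 from C3 are to be inspected once again: at 97% of the stretch of the path in which the bonds change the electronic energy at B3LYP-D3(BJ)/def2-SVP in the gas phase is 19.3 kcal/mol below the minimum at the reactant end of the path, with N4-C5 at 1.53 Å (bond order 0.88), O1-C3 at 2.69 Å (0.01).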